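`C[C:3](N)=[O:2].CC=[CH2:9]`

The ring in which the bonds change holds four reacting atoms at the saddle point, C3, O2, H9 and C9, and it belongs to this reaction: `C[C:3](N)=[O:2].CC=[CH2:9]>>C/C=[CH:9]\[C:3](C)(N)[OH:2]`. This step is classed by the bonds that change in it: a carbon-carbon bond forms, a hydrogen-oxygen bond forms, a carbon-hydrogen bond breaks and a carbon-oxygen double bond becomes a single bond; the other members are steps that start from two molecules, taken from a public data set and computed anew, that share this pattern. Membership goes by the changing bonds and by which of them share an atom, not by what else the molecules bear; the largest member has 10 non-hydrogen atoms.

On the bench these are two plain molecules. One is acetamide, `C[C:3](N)=[O:2]`. Its C3 is the carbonyl carbon, and it carries a methyl group and an amino group beside its double bond to O2. O2 is bonded to C3 alone. The other is propene, `CC=[CH2:9]`. C9 is the methylene end of its double bond, and H9 is one of the two hydrogens on that end. The carbon on the other side of the double bond from C9 carries one hydrogen and the methyl group.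

Two bonds form, and each links an atom of the amide to an atom of propene: C3-C9 joins the two carbons, and O2-H9 puts a hydrogen on the oxygen. C9-H9 breaks within propene. C3-O2 drops to a single bond within the amide. All four changes belong to the same step.

The product is `C/C=[CH:9]\[C:3](C)(N)[OH:2]`. What is new in it is the C3-C9 bond and a hydroxyl group made of O2 and the former H9. C3 now bears four single bonds: to its methyl group, its amino group, O2 and C9. C9 now bears C3 and one hydrogen beside its double bond.

The two barriers are taken from the separated molecules; one level serves throughout, B3LYP-D3(BJ)/def2-SVP, for geometries and harmonic frequencies too; free energies are for ideal gases at 1 atm each, 298.15 K; in this class two molecules meet at the saddle point. Zero-point energy, thermal enthalpy and entropy all change on the way up; the first two changes, and minus the temperature times the third, make the electronic barrier a free energy of activation. +11.0 kcal/mol: that is the correction of this step, whose barrier is 71.4 kcal/mol in electronic energy and 82.4 kcal/mol in free energy. By itself the entropy term is +13.4 kcal/mol: two molecules that moved freely are one unit at the saddle point, and that motion is now vibration. 86 of this class's steps give a median correction of +9.3 kcal/mol; their middle four fifths span +7.4 kcal/mol to +10.7 kcal/mol; the step told here lies over that range. With 9.3 kcal/mol added, the electronic barrier met the barrier in free energy within 1.9 kcal/mol in at least four of five counted steps; the same serves for a further step of the class. Here: 80.7 kcal/mol by the sum, 82.4 kcal/mol by the calculation: 1.7 kcal/mol apart, inside the margin; the margin is the longer of that range's two sides from the median, so a step beyond the end nearer the median can still lie inside it.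

How often such an estimate holds was counted on some computed cases of the class; for further cases it may hold less often.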